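What sits at the reacting atoms as drawn? One end of the chain is a ketene group and the other is a methylene end, as this reaction shows: `O=[C:5]=[CH:1]/[CH:2]=[C:6](/c1ccc(Cl)cc1)[CH:4]=[CH2:3]>>O=[C:5]1[CH2:3][CH:4]=[C:6](c2ccc(Cl)cc2)[CH:2]=[CH:1]1`.

As drawn, from left to right, this step is a six-electron ring closure of a dienylketene to a cyclohexa-2,4-dienone.

Which groups surround the two ends? C5 bears the oxygen and is doubly bonded to C1, which carries one hydrogen. C3 carries two hydrogens and is doubly bonded to C4, which carries one hydrogen. Between C1 and C4 stand C2, with one hydrogen, and C6, with the para-chlorophenyl group and no hydrogen.

Which sigma bond is new? C5-C3 forms, and a six-membered ring closes through C5, C3, C4, C6, C2 and C1.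

What becomes of the double bonds of the chain? C5-C1 drops to a single bond, C2-C6 drops to a single bond, and C4-C3 drops to a single bond. C1-C2 rises to a double bond, and C6-C4 rises to a double bond.

What do the new bonds make of C5 and C3? In the product `O=[C:5]1[CH:1]=[CH:2][C:6](c2ccc(Cl)cc2)=[CH:4][CH2:3]1`, C5 is a ketone carbon bonded to C1 and C3, and C3 is a ring methylene.

The geometries are those optimised in the gas phase, and a solvent model enters by single-point energies on them; the level is B3LYP-D3(BJ)/def2-SVP throughout, and the kind of energy is electronic; as its zero a barrier has the minimum at the reactant end of the path. This step's barrier stands at 6.8 kcal/mol in the gas phase and at 6.4 kcal/mol in a conductor-like polarizable continuum model of acetonitrile, and the shift is -0.4 kcal/mol. Looking at all 67 counted steps of this class, the median shift of the barrier is -0.4 kcal/mol; eight of ten lie between -0.5 kcal/mol and -0.1 kcal/mol; this step is one of the counted; it lies within that span. With a further step of the class in view, the barrier in the conductor-like model of acetonitrile is estimated as the one in the gas phase less 0.4 kcal/mol, in most cases within 0.3 kcal/mol (so far does the span reach from its median); the margin speaks of the shift alone and leaves open whether the continuum model is right; the margin of this class is larger than half of its median shift (0.3 kcal/mol against 0.4 kcal/mol): in eight of ten counted steps the barrier shifts the same way, by -0.5 kcal/mol at one end and -0.1 kcal/mol at the other. For the step at hand, 6.8 kcal/mol less 0.4 kcal/mol gives 6.4 kcal/mol, the very value computed in the conductor-like model of acetonitrile, to the tenth; the barrier in the gas phase, left as it is, lies 0.4 kcal/mol from the value computed in the conductor-like model of acetonitrile.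

How often such an estimate holds was counted on some computed cases of the class; for further cases it may hold less often.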